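In `O=[C:8]([CH:3]=[N+:1]=[N-:5])[CH2:7]F>>[N:5]#[N:1].O=[C:8]=[CH:3][CH2:7]F`, one bond has to be made, C7-C3, and two have to be broken, C7-C8 and C3-N1. The step drawn here, read from left to right, is a Wolff rearrangement. The reactant is a diazo ketone, an open chain of three carbons with no ring. C8 is the middle atom of that chain: it carries the carbonyl oxygen and is bonded to C3 on one side and to C7 on the other. C3 carries one hydrogen and the diazo group, in which N1 is bonded to C3 and to the terminal nitrogen N5. As drawn, N1 bears a formal positive charge and N5 a formal negative charge, and C3-N1 and N1-N5 are both double bonds. C7 carries two hydrogens and one fluorine: a fluoromethyl group on the carbonyl carbon.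

One molecule gives two. C3-N1 breaks, and N1 and N5 make up a separate molecule, dinitrogen, in which N1-N5 rises to a triple bond and neither nitrogen bears a formal charge. C7-C8 breaks and C7-C3 forms, which puts the fluoromethyl group on C3. C8-C3 rises to a double bond. The second product is therefore a ketene: C8 now bears two double bonds, one to the oxygen and one to C3, and C3 bears its hydrogen and the fluoromethyl group. The fluorine and both hydrogens remain on C7 throughout.

B3LYP-D3(BJ)/def2-SVP, gas phase, for energies, geometries and harmonic frequencies alike; in this class one molecule passes through the saddle point, and both barriers count from the reactant at its lowest located minimum. The energy that vibrations keep at absolute zero, the zero-point energy, differs between starting point and saddle point: that difference is added. 46.9 kcal/mol in electronic energy, 43.5 kcal/mol with zero-point energy: a correction of -3.4 kcal/mol. In the 104 reactions counted for this class the median correction is -3.6 kcal/mol, four in five from -3.9 kcal/mol to -3.3 kcal/mol. Among these reactions a correction of -3.6 kcal/mol brought the electronic barrier to the one with zero-point energy, within a margin of 0.3 kcal/mol, in at least four cases in five. What the median correction gives here, 43.3 kcal/mol, misses the computed 43.5 kcal/mol by 0.2 kcal/mol: inside the margin. On the same geometries the more reliable ωB97M-V/def2-TZVP gives this step an electronic barrier of 36.7 kcal/mol.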